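`C[C:1]1=[CH:2][CH:7]=[CH:5]C1.FC(F)(F)[CH:9]=[O:4]>>C[C@@:1]12C[C@@H:5]([CH:7]=[CH:2]1)[C@H:9](C(F)(F)F)[O:4]2`

`N#C[C:1]1=[CH:2][CH:7]=[CH:5]C1.FC(F)(F)[CH:9]=[O:4]>>N#C[C@@:1]12C[C@@H:5]([CH:7]=[CH:2]1)[C@H:9](C(F)(F)F)[O:4]2`

The two reactions drawn here belong to one class: read from left to right, each is a hetero-Diels-Alder reaction of a diene with a heterodienophile.

The single change between the two structures lies on C1: the methyl member carries a methyl group there, the cyano member a cyano group. Every other atom is common to both drawings. The ring partner in each member is a cyclopentadiene, a five-membered carbocycle that runs through C1, C2, C7, C5 and an unlabelled methylene carbon; C2-C1 and C5-C7 are drawn as its double bonds, with the single bond C7-C2 between them. The other partner, identical in both members, is trifluoroacetaldehyde, with a trifluoromethyl group on C9 of the carbonyl bond C9-O4. Two bonds form in both reactions, C5-C9 and C1-O4, and no bond breaks outright. C2-C1, C5-C7 and C9-O4 each drop to a single bond, and C7-C2 rises to a double bond. The varied group thus stands on an atom that gains a bond: C1, one end of the diene, takes up the oxygen O4. Each product is a bridged bicycle: a six-membered ring of C1, C2, C7, C5, C9 and O4, spanned by the methylene carbon, with C1 and C5 as bridgeheads.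

The energies at both levels rest on the geometries optimised at B3LYP-D3(BJ)/def2-SVP; electronic energy and the gas phase apply to every barrier here; gaps of 1.0 kcal/mol or less are left uncalled; the zero of both barriers is the separated molecules. The methyl member comes to a barrier of 9.4 kcal/mol at M06-2X/def2-TZVP, the cyano member to one of 18.7 kcal/mol: the two lie 9.3 kcal/mol apart, and the methyl member has the lower barrier. The barriers at ωB97M-V/def2-TZVP are 8.6 kcal/mol for the methyl member and 17.6 kcal/mol for the cyano member; between the two lies a gap of 9.0 kcal/mol, the methyl member being the lower. The methyl member's barrier moves by -0.8 kcal/mol from M06-2X/def2-TZVP to ωB97M-V/def2-TZVP, the cyano member's by -1.1 kcal/mol: the gap (the cyano member's barrier less the methyl member's) goes from +9.3 kcal/mol to +9.0 kcal/mol and so moves by 0.3 kcal/mol. Over 527 counted pairs, made of 530 reactions of this class, the sizes of the moves have these medians: 0.5 kcal/mol for a barrier, 0.2 kcal/mol for a gap; for eight of ten gaps the move is 0.4 kcal/mol or less; among the 379 pairs with a called gap at M06-2X/def2-TZVP the order is the same at ωB97M-V/def2-TZVP for 361, the other way round for none and too close to call for 18; this pair is one of those counted. When a further pair of the class is taken up, the gap at M06-2X/def2-TZVP stands for the gap at ωB97M-V/def2-TZVP, give or take 0.4 kcal/mol in eight cases of ten; the barriers themselves move at least twice as far: 0.5 kcal/mol in the median against 0.2 kcal/mol; these numbers are on the change of level alone, not on how true either level is. With 0.3 kcal/mol, the move of this pair's gap lies within the allowance of 0.4 kcal/mol; the methyl member has the lower barrier at M06-2X/def2-TZVP and at ωB97M-V/def2-TZVP alike: the order holds.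

How often such an estimate holds was counted on some computed cases of the class; for further cases it may hold less often.

The members are compared by their exo transition states, and the endo ones are left out.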